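`Oc1[n-:6][c+:7](O)[nH:4][cH:1]1`

Two bonds carry this step: C1-H1 breaks and N4-H1 forms. Before any energy is quoted, it is worth asking what the structures alone say. The reactant `Oc1[n-:6][c+:7](O)[nH:4][cH:1]1` is a five-membered ring in which C1 bears H1 and sits next to N4, which already holds a hydrogen of its own. In the product `OC1=[C-:1][NH2+:4][C+:7](O)[N-:6]1` the atom (the former H1) stands on N4, which now has a formal positive charge and two hydrogens, while C1 is left with a formal negative charge. C7 keeps its formal positive charge and N6 its negative one in both drawings. The hydrogen thus passes between two ring atoms that are directly bonded to each other.

What has to be known next? How high is the saddle point of this shift, where does the product end lie, and how does each answer depend on the level that is asked? A convention is needed here: the level is B3LYP-D3(BJ)/def2-SVP in the gas phase and the energies are given in electronic energy, unless something else is named; a barrier is counted from the minimum at the reactant end of the path.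

On the geometry's own level the calculation finds a barrier in electronic energy above the minimum at the reactant end of the path at B3LYP-D3(BJ)/def2-SVP in the gas phase that comes to 96.7 kcal/mol. For the product end it comes out with a reaction energy of 88.7 kcal/mol in electronic energy between the minima at the two ends of the path at B3LYP-D3(BJ)/def2-SVP in the gas phase.

What does the dispersion term contribute? Leaving it out yields a barrier in electronic energy above the minimum at the reactant end of the path at B3LYP/def2-SVP//B3LYP-D3(BJ)/def2-SVP in the gas phase that comes to 97.2 kcal/mol. Stated as a shift, at B3LYP-D3(BJ)/def2-SVP, in electronic energy, the D3(BJ) dispersion term moves the barrier, counted from the minimum at the reactant end of the path, by 0.5 kcal/mol, which counts as about the same. The product end then shows a reaction energy of 89.2 kcal/mol in electronic energy between the minima at the two ends of the path at B3LYP/def2-SVP//B3LYP-D3(BJ)/def2-SVP in the gas phase.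

What comes of single points at the next level by name? These give a barrier in electronic energy above the minimum at the reactant end of the path at M06-2X/def2-TZVP//B3LYP-D3(BJ)/def2-SVP in the gas phase that comes to 94.3 kcal/mol. As for the shift, set against B3LYP-D3(BJ)/def2-SVP, M06-2X/def2-TZVP//B3LYP-D3(BJ)/def2-SVP lowers the barrier, counted from the minimum at the reactant end of the path, by 2.4 kcal/mol, both in electronic energy in the gas phase. Alongside it stands a reaction energy of 84.3 kcal/mol in electronic energy between the minima at the two ends of the path at M06-2X/def2-TZVP//B3LYP-D3(BJ)/def2-SVP in the gas phase.

One level remains to be asked. Its single points return a barrier in electronic energy above the minimum at the reactant end of the path at ωB97M-V/def2-TZVP//B3LYP-D3(BJ)/def2-SVP in the gas phase that comes to 93.0 kcal/mol, and with it a reaction energy of 83.2 kcal/mol in electronic energy between the minima at the two ends of the path at ωB97M-V/def2-TZVP//B3LYP-D3(BJ)/def2-SVP in the gas phase. For the barrier, set against B3LYP-D3(BJ)/def2-SVP, ωB97M-V/def2-TZVP//B3LYP-D3(BJ)/def2-SVP lowers the barrier, counted from the minimum at the reactant end of the path, by 3.7 kcal/mol, both in electronic energy in the gas phase.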